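A cyano group sits directly on one carbon of the alkyne, and a cyanomethyl group sits on the outer nitrogen of the azide: `N#CC[N:5]=[N+:4]=[N-:2].N#C[C:8]#[CH:7]>>N#CC[n:5]1[n:4][n:2][cH:7][c:8]1C#N`. The step drawn here, read from left to right, is a 1,3-dipolar cycloaddition of an azide to an alkyne.

What is each molecule? The azide `N#CC[N:5]=[N+:4]=[N-:2]` holds a chain of three nitrogens: N5, N4 and N2. N5 carries the cyanomethyl group, a methylene carbon bearing a cyano group, and a double bond joins N5 to N4. N4 has a formal positive charge, N2 has a formal negative charge, and these two atoms are also joined by a double bond as drawn. The alkyne `[CH:7]#[C:8]C#N` is a chain of three carbons ending in a nitrogen. Its triple bond C8-C7 has one hydrogen on C7 and the cyano group on C8.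

Which atoms pair up? Two bonds form, N5-C8 and N2-C7. The nitrogen with the cyanomethyl group meets the carbon with the cyano group, and the negatively charged end of the azide meets the carbon with the hydrogen.

Which existing bonds are involved? N5-N4 and N4-N2 are double bonds in the azide and ring bonds in the product. C8-C7 is a triple bond in the alkyne and also a ring bond in the product. Both cyano groups stand outside these changes, and so does the methylene carbon.

What is new in the product? `N#CC[n:5]1[n:4][n:2][cH:7][c:8]1C#N` contains a five-membered triazole ring, closed by the two new bonds. N5 and C8 are ring neighbours, the first with its cyanomethyl group, the second with its cyano group, and the drawing carries no formal charge.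

The geometries come from B3LYP-D3(BJ)/def2-SVP; the barriers, electronic energies in the gas phase, count from the separated molecules. Between B3LYP-D3(BJ)/def2-SVP and ωB97M-V/def2-TZVP this step's barrier moves by +5.4 kcal/mol: from 11.8 kcal/mol to 17.2 kcal/mol. The 125 steps of its class computed alike show +5.8 kcal/mol in the median for that change, eight of ten between +5.1 kcal/mol and +6.7 kcal/mol: this step lies inside that span. What to allow for on a next step of this class computed alike: 0.9 kcal/mol around the barrier at B3LYP-D3(BJ)/def2-SVP with the class's median added, as in eight of ten or more of these steps. Tried on this step: 17.6 kcal/mol expected, 17.2 kcal/mol found at ωB97M-V/def2-TZVP: off by 0.4 kcal/mol, inside the allowance.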